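Start from the drawing: `C[C:8](=[CH2:4])[CH2:6][O:9][S@:1](=O)c1cccnc1>>C[C:8]([CH2:4][S:1](=O)(c1cccnc1)=[O:9])=[CH2:6]`. S1 carries a terminal oxygen and a pyridine ring, and O9 ties it to the methylene carbon C6. C6 stands on C8, which also bears a methyl group and, through the double bond, the methylene end C4. As drawn, from left to right, this step is a [2,3] rearrangement of an allyl sulfinate to an allyl sulfone.

What has to change? C4-S1 is a new bond, and C6-O9 breaks. C8-C6 rises to a double bond, C4-C8 drops to a single bond, and O9-S1 gains double-bond character. At the transition state the reacting atoms form a ring of five atoms.

A sceptic now has several questions. How high is the saddle point? From which point is its height counted? Does the number stay put when the level or the medium changes? And where does the step end?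

Every energy here needs its terms: unless something else is named, barriers are counted from the reactant at its lowest located minimum and given in electronic energy, in the gas phase, at ωB97M-V/def2-TZVP//B3LYP-D3(BJ)/def2-SVP. On that count, the step demands a barrier of 38.3 kcal/mol above the reactant at its lowest located minimum, in electronic energy at ωB97M-V/def2-TZVP//B3LYP-D3(BJ)/def2-SVP in the gas phase.

Where else can the count start? The path of this step has its own minimum at the reactant end. From that minimum, the calculation has a barrier of 36.8 kcal/mol above the minimum at the reactant end of the path, in electronic energy at ωB97M-V/def2-TZVP//B3LYP-D3(BJ)/def2-SVP in the gas phase.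

The level is the next thing to test, and in the calculation the barrier in electronic energy above the reactant at its lowest located minimum in the gas phase, always with the saddle point and the minima on both sides as optimised at B3LYP-D3(BJ)/def2-SVP, comes to 36.1 kcal/mol at B3LYP-D3(BJ)/def2-SVP, 43.4 kcal/mol at M06-2X/6-311+G(d,p), 43.2 kcal/mol at ωB97X-D/def2-SVP, 37.5 kcal/mol at ωB97X-D/def2-TZVP and 38.3 kcal/mol at ωB97M-V/def2-TZVP. What has to be known after that is each shift against the level on which the geometries were optimised. For one alternative, in electronic energy in the gas phase, the change from B3LYP-D3(BJ)/def2-SVP to M06-2X/6-311+G(d,p)//B3LYP-D3(BJ)/def2-SVP raises the barrier, counted from the reactant at its lowest located minimum, by 7.3 kcal/mol. For a second, in electronic energy in the gas phase, the change from B3LYP-D3(BJ)/def2-SVP to ωB97X-D/def2-SVP//B3LYP-D3(BJ)/def2-SVP raises the barrier, counted from the reactant at its lowest located minimum, by 7.1 kcal/mol. A third comparison stands beside them: in electronic energy in the gas phase, the change from B3LYP-D3(BJ)/def2-SVP to ωB97X-D/def2-TZVP//B3LYP-D3(BJ)/def2-SVP raises the barrier, counted from the reactant at its lowest located minimum, by 1.4 kcal/mol.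

Does the medium alter the count as well? Two solvents, each under two continuum models, remain to be checked. For the first solvent, going from the gas phase to a conductor-like polarizable continuum model of acetonitrile at B3LYP-D3(BJ)/def2-SVP, in electronic energy, lowers the barrier, counted from the reactant at its lowest located minimum, by 3.2 kcal/mol. With its second model, going from the gas phase to the SMD (solvation model based on density) continuum model of acetonitrile at B3LYP-D3(BJ)/def2-SVP, in electronic energy, lowers the barrier, counted from the reactant at its lowest located minimum, by 2.7 kcal/mol. For the other solvent, going from the gas phase to a conductor-like polarizable continuum model of toluene at B3LYP-D3(BJ)/def2-SVP, in electronic energy, lowers the barrier, counted from the reactant at its lowest located minimum, by 1.6 kcal/mol. With its second model, going from the gas phase to the SMD (solvation model based on density) continuum model of toluene at B3LYP-D3(BJ)/def2-SVP, in electronic energy, lowers the barrier, counted from the reactant at its lowest located minimum, by 1.2 kcal/mol.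

Where, then, does the step lead? The step shows a 3.4 kcal/mol reaction energy between the minima at the two ends of the path, in electronic energy at B3LYP-D3(BJ)/def2-SVP in the gas phase. It also shows a -10.7 kcal/mol reaction energy between the minima at the two ends of the path, in electronic energy at ωB97M-V/def2-TZVP//B3LYP-D3(BJ)/def2-SVP in the gas phase.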